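Start with the drawing and trust nothing beyond it: `C[C:1](=[CH2:4])[CH-:7][N+:5](c1ccccc1F)=[CH2:8]>>C[C:1]1=[CH:7][N:5](c2ccccc2F)[CH2:8][CH2:4]1`. C1 carries a methyl group, N5 carries an ortho-fluorophenyl group, and C7 bears one hydrogen and the formal negative charge, next to the formally positive N5. C4 and C8 are both unsubstituted methylene ends. The step drawn here, read from left to right, is a 1,5-electrocyclisation of a C-vinyl azomethine ylide.

What has to change? C8-C4 is the one new bond, and it closes the ring of the product. C7-C1 rises to a double bond, N5-C8 drops to a single bond, and C1-C4 drops to a single bond. The product, `CC1=CN(c2ccccc2F)CC1`, holds a five-membered ring.

Does the drawing say how far these changes have gone when the energy peaks? It does not, and a sceptic has to look at the saddle point itself. How far apart are the two methylene ends there? The optimised structure has C8-C4 at 2.53 Å at the transition state, set against C8-C4 at 1.55 Å at the product end of the path.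

A distance is one measure; what of the bonding? Charges are IAO charges and bond orders are Wiberg bond orders in the IAO basis, at B3LYP-D3(BJ)/def2-SVP. The saddle point has C8-C4 with a bond order of 0.41 at the transition state, and C8-C4 has covered 30% of the way to its product bond order. And the three bonds that are redrawn? The same structure has C7-C1 with a bond order of 1.45, N5-C8 with a bond order of 1.28 and C1-C4 with a bond order of 1.45.

Does charge move onto or off the two closing ends on the way there? One end shows a charge of -0.33 e on C8 at the reactant end of the path and a charge of -0.26 e on C8 at the transition state. The other shows a charge of -0.36 e on C4 at the reactant end of the path and a charge of -0.36 e on C4 at the transition state.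

Where does that place the saddle point on the path, and is there any intermediate stop to worry about? This is an early transition state, and the path runs in one stage.

The height of the barrier is still open, and it needs a stated convention. Read every energy as electronic energy at ωB97M-V/def2-TZVP on geometries from B3LYP-D3(BJ)/def2-SVP in the gas phase unless the sentence names something else, and every barrier as measured from the reactant at its lowest located minimum. The climb to the saddle point comes out as a barrier of 8.2 kcal/mol at ωB97M-V/def2-TZVP//B3LYP-D3(BJ)/def2-SVP in the gas phase, in electronic energy, above the reactant at its lowest located minimum.

Is that figure tied to the gas phase? The barrier, counted from the reactant at its lowest located minimum, moves by 0.3 kcal/mol, which counts as about the same, on the way from the gas phase into the SMD (solvation model based on density) continuum model of acetonitrile, at B3LYP-D3(BJ)/def2-SVP, in electronic energy.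

Where does the step end? The ring closure comes with a -49.3 kcal/mol reaction energy at ωB97M-V/def2-TZVP//B3LYP-D3(BJ)/def2-SVP in the gas phase, in electronic energy, between the reactant and the product, each at its lowest located minimum.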